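What does the drawing settle before any energy is known? The ethyl member is the reaction `CC[C:2]1=[CH:4][CH2:8][N:3]=[N:9][C@@H:7]1c1ccccc1>>CC/[C:2]([CH:4]=[CH2:8])=[CH:7]/c1ccccc1.[N:3]#[N:9]`. Its ring has six atoms: C2, C4, C8, N3, N9 and C7. The trifluoromethyl member starts from `FC(F)(F)[C:2]1=[CH:4][CH2:8][N:3]=[N:9][C@@H:7]1c1ccccc1` and differs in one group, the one on C2. Which bonds does that group touch? C2 keeps both its ring neighbours, while C2-C4 drops to a single bond and C2-C7 rises to a double bond. The two bonds that break, C7-N9 and C8-N3, do not involve C2. C7 carries the phenyl group and stands right beside C2. The varied group thus sits next to an atom that loses a bond. C8 is reached from C2 through C4, and C8-C4 rises to a double bond and N3-N9 to a triple bond as the two nitrogen atoms leave as dinitrogen.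

What should such a group do to the barrier? The forecaster pictured a carbon framework with partial positive character at the transition state. It reasoned that a mildly donating ethyl group would be comfortable on such a framework. The forecaster expected the trifluoromethyl group to pull electron density out of the region around C7 and to raise the barrier somewhat. The forecaster judged that substituent effects at C2 would be damped. The forecaster concluded that the ethyl member would have the lower barrier, and it guessed a figure for the gap between the two.

Barriers are counted from the reactant at its lowest located minimum; unless something else is named they are given in electronic energy, in the gas phase, at ωB97M-V/def2-TZVP//B3LYP-D3(BJ)/def2-SVP. On the order of the two members, the blind forecast that the ethyl member would have the lower barrier does not hold: the barrier in electronic energy above the reactant at its lowest located minimum at ωB97M-V/def2-TZVP//B3LYP-D3(BJ)/def2-SVP in the gas phase for the ethyl member, 14.8 kcal/mol, is higher than that for the trifluoromethyl member, 13.1 kcal/mol. The blind forecast of 1.5 kcal/mol for the gap by which the ethyl member would lie below the other, both barriers taken in electronic energy above the reactant at its lowest located minimum at ωB97M-V/def2-TZVP//B3LYP-D3(BJ)/def2-SVP in the gas phase, came out 3.2 kcal/mol too large. With the ethyl group replaced by the trifluoromethyl group on C2, the barrier in electronic energy above the reactant at its lowest located minimum at ωB97M-V/def2-TZVP//B3LYP-D3(BJ)/def2-SVP in the gas phase of the trifluoromethyl member lies 1.7 kcal/mol below that of the ethyl member.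

What has to be known next is what each transition state looks like. Bond orders are Wiberg bond orders in the IAO basis and charges are IAO charges, at B3LYP-D3(BJ)/def2-SVP. The bond to ask about is C7-N9, beside the changed group, then C8-N3 on the other side of the ring, then the charges on the four atoms that part company: C7, N9, C8 and N3. How evenly do the two breaking bonds go? The two members are about the same in the mean share of their change in bond order that the two breaking bonds have made, the charge on C8, the charge on C7, the charge on N9, the charge on N3 and the synchronicity, all at the transition state. And where on the path does the saddle point stand? The transition state is early in both members.

The remaining question on the structures is where the step ends, once the ring has opened and dinitrogen has left. The reaction energy in electronic energy between the separate, relaxed molecules of the two sides at ωB97M-V/def2-TZVP//B3LYP-D3(BJ)/def2-SVP in the gas phase for the ethyl member, -36.0 kcal/mol, and that for the trifluoromethyl member, -36.5 kcal/mol, are about the same. One doubt remains about the barriers themselves: how do they look at the level used for the geometry? The barrier in electronic energy above the reactant at its lowest located minimum at B3LYP-D3(BJ)/def2-SVP in the gas phase for the ethyl member, 10.3 kcal/mol, and that for the trifluoromethyl member, 9.4 kcal/mol, are about the same.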